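The forecaster could see the structures and the bonds that change, and it could see no number of the calculation. The reaction as drawn is `C[C:7]1=[N+:6]([O-:4])CCC1.C/[CH:9]=[CH:1]\OC(F)(F)F>>C[C@@:7]12CCC[N:6]1[O:4][C@H:9](C)[C@@H:1]2OC(F)(F)F`. The step drawn here, read from left to right, is a 1,3-dipolar cycloaddition of a nitrone to an alkene. Partner A is `C[C:7]1=[N+:6]([O-:4])CCC1`, which bears O4, N6 and C7, and partner B is `C/[CH:9]=[CH:1]\OC(F)(F)F`, which bears C1 and C9. In the first of these molecules a ring of five atoms holds C7, N6 and three methylene groups. C7 carries a methyl group and is doubly bonded to N6, which bears a formal positive charge and carries O4, the atom with the formal negative charge. In the second molecule C1 carries the trifluoromethoxy group and C9 a methyl group, and these two groups stand cis across the C1-C9 double bond. C7-C1 and O4-C9 are the two bonds that form, so a new ring of five atoms closes through C7, C1, C9, O4 and N6, and the product is bicyclic. C7-N6 drops to a single bond, and so does C1-C9.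

The forecaster argued that the alkene carbon remote from its oxygen would be the nucleophilic end. It reasoned that C9 would therefore be the best partner for the electrophilic C7. It pictured the drawn bonds as a mismatch that would pair C7 with the oxygen-bearing C1 and the nucleophilic O4 with the nucleophilic C9. The trifluoromethoxy group was thought to be a weak donor that would mute this penalty. The forecaster expected some of the penalty to remain and to raise the barrier above that of a well-matched pairing. Further cost was expected from C7 becoming a quaternary centre next to its methyl group and from the cis alkene. The forecaster inferred its figure for the barrier from these costs. The forecaster expected C7-C1 to be the longer and less formed of the two new bonds, since the electronic drive for that pairing would be weak and C7 would become quaternary. It expected the two distances to stay close to each other. It also expected a central transition state.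

The path runs in one stage, and the saddle point carries a single imaginary frequency of 443i cm-1. The optimised structure has C7-C1 measuring 2.16 Å at the transition state. The forecast of 2.28 Å for C7-C1 proved 0.12 Å too long, which counts as a hit. The carbon-oxygen contact comes next, with O4-C9 measuring 2.03 Å. The forecast of 2.12 Å for O4-C9 proved 0.09 Å too long, which counts as a hit. The path ends with C7-C1 measuring 1.55 Å at the product end of the path and O4-C9 measuring 1.44 Å.

How far have the bonds come at the saddle point? By bond order is meant the Wiberg bond order in the IAO basis, by charge the IAO charge, at B3LYP-D3(BJ)/def2-SVP. The structure there has a C7-C1 bond order of 0.39 at the transition state and an O4-C9 bond order of 0.39. The two forming bonds have made 42% of their change in bond order on average. The blind forecast that the transition state would be central holds: this is a central transition state. Within the reacting frame the same structure has a C7-N6 bond order of 1.29 at the transition state, a C1-C9 bond order of 1.44 and an N6-O4 bond order of 1.20. C7-C1 makes up 56% of the stretching of the two forming bonds in the imaginary mode, and O4-C9 makes up 44% of the stretching of the two forming bonds in the imaginary mode.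

The flow of charge and the frontier orbitals come next. Partner A has given up 0.05 e of charge at the transition state, and partner B has taken up 0.05 e of charge at the transition state. The gap from the HOMO of partner A to the LUMO of partner B at B3LYP-D3(BJ)/def2-SVP, 5.7 eV, is smaller than the gap from the HOMO of partner B to the LUMO of partner A at B3LYP-D3(BJ)/def2-SVP, 6.8 eV.

Now the energies: unless something else is named, an energy here is an electronic energy at ωB97M-V/def2-TZVP on geometries from B3LYP-D3(BJ)/def2-SVP in the gas phase and a barrier is counted from the separated molecules. The electronic distortion energy of partner A at B3LYP-D3(BJ)/def2-SVP in the gas phase, 18.9 kcal/mol, is larger than that of partner B, 14.2 kcal/mol. The 18.9 kcal/mol of electronic energy to distort partner A, the 14.2 kcal/mol of electronic energy to distort partner B and the electronic interaction energy of -24.2 kcal/mol between them add up to the barrier of 8.9 kcal/mol in electronic energy above the separated molecules at B3LYP-D3(BJ)/def2-SVP in the gas phase. The step as a whole comes with a reaction energy that comes to -29.9 kcal/mol in electronic energy between the separate, relaxed molecules of the two sides at ωB97M-V/def2-TZVP//B3LYP-D3(BJ)/def2-SVP in the gas phase. The profile peaks with a barrier of 13.8 kcal/mol in electronic energy above the separated molecules at ωB97M-V/def2-TZVP//B3LYP-D3(BJ)/def2-SVP in the gas phase. The blind forecast of 19.0 kcal/mol for the barrier in electronic energy above the separated molecules at ωB97M-V/def2-TZVP//B3LYP-D3(BJ)/def2-SVP in the gas phase proved 5.2 kcal/mol too high.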